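The forecaster saw the structures, the bonds that change, the level, the medium and the question. It saw no number from the calculation. I start where it started, with the drawing. I write the step down: `O=c1o[cH:9][cH:6][c:4](-c2ccccc2)[cH:2]1.OC[C:5]#[CH:7]>>O=C1O[C@H:9]2[CH:6]=[C:4](c3ccccc3)[C@@H:2]1[CH:7]=[C:5]2CO`.

The step drawn here, read from left to right, is a Diels-Alder reaction of a 2-pyrone with an alkyne.

Partner A is `O=c1[cH:2][c:4](-c2ccccc2)[cH:6][cH:9]o1`, which bears C2, C4, C6 and C9, and partner B is `[CH:7]#[C:5]CO`, which bears C5 and C7.

I read the drawing atom by atom. Partner A is a six-membered ring with one ring oxygen and a carbonyl group. C9 sits on the ring oxygen. C2 sits next to the carbonyl carbon. C4 carries the phenyl group. Partner B has a hydrogen on C7, and C5 carries the hydroxymethyl group. Two bonds form: C2-C7 and C9-C5. The product holds a new six-membered carbon ring, bridged by the ester group. In the product, C4-C6 is a double bond, C2-C4 and C6-C9 are single bonds, and C7-C5 is a double bond. That much I can read off the drawing.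

Now the forecaster's reasoning, starting with the climb. The forecaster reasoned that an alkyne should react less readily than an alkene. It reasoned that partner B should count as unactivated. It reasoned that partner A would have to give up the stabilisation of its ring. The forecaster guessed a barrier well above that of an activated alkene.

Next, the lengths. The forecaster mistook C9 for the electron-rich end of the diene and C2 for the electron-poor end; in a 2-pyrone the reverse is true. It expected C7 to be the nucleophilic carbon of partner B. It reasoned that the hydroxymethyl group on C5 would act as a weak donor. It expected the contact of C2 with C7 to be the more advanced one. It reasoned that the hydroxymethyl group should also delay C9-C5. The forecaster concluded that C2-C7 should be the shorter forming bond and that C9-C5 should be the longer one.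

Last, the look of the saddle point. The forecaster thought that both partners would have to distort considerably while the forming bonds stayed long. It concluded that the transition state should be central.

Now the calculation. I start with C2-C7. The optimised structure has a C2-C7 distance of 2.20 Å at the transition state. The forecast of 2.15 Å for C2-C7 was 0.05 Å too short, which counts as a hit. I go on to the other new bond. Here the same structure has a C9-C5 distance of 2.25 Å. The forecast of 2.40 Å for C9-C5 was 0.15 Å too long, which counts as a hit. I want the finished bonds beside these. The far end of the path has a C2-C7 distance of 1.52 Å at the product end of the path and a C9-C5 distance of 1.53 Å.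

Lengths alone leave me short of a yardstick. By bond order is meant the Wiberg bond order in the IAO basis, by charge the IAO charge, at B3LYP-D3(BJ)/def2-SVP. For the two new bonds the saddle point shows a bond order of 0.35 for C2-C7 at the transition state and a bond order of 0.31 for C9-C5. I set these against the product. C2-C7 has covered 35% of the way to its product bond order at the transition state, and C9-C5 has covered 32% of the way to its product bond order. On average the two forming bonds stand at 34% of their change in bond order. Where does that put the saddle point on the path? The blind forecast that the transition state would be central does not hold: the transition state is early.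

How does the path get there? The path runs in one stage, and along the path C2-C7 and C9-C5 change together. At the transition state, C2-C7 and C9-C5 are about equally far along.

What about the bonds inside the partners? The ring of partner A shows a bond order of 1.38 for C4-C6 at the transition state, a bond order of 1.34 for C2-C4 and a bond order of 1.41 for C6-C9. In partner B I find a bond order of 2.45 for C7-C5.

Now I turn to energy. Barriers are counted from the complex of the two partners; unless something else is named they are given in electronic energy, in the gas phase, at ωB97M-V/def2-TZVP//B3LYP-D3(BJ)/def2-SVP. I take the orbitals of the partners before anything else. Partner A has the HOMO of partner A at -6.5 eV at B3LYP-D3(BJ)/def2-SVP and the LUMO of partner A at -2.1 eV at B3LYP-D3(BJ)/def2-SVP. Partner B has the HOMO of partner B at -7.5 eV at B3LYP-D3(BJ)/def2-SVP and the LUMO of partner B at 0.4 eV at B3LYP-D3(BJ)/def2-SVP. The gap from the HOMO of partner A to the LUMO of partner B at B3LYP-D3(BJ)/def2-SVP, 6.9 eV, is larger than the gap from the HOMO of partner B to the LUMO of partner A at B3LYP-D3(BJ)/def2-SVP, 5.3 eV.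

Next I ask what the distortion costs. The electronic distortion energy of partner B at B3LYP-D3(BJ)/def2-SVP in the gas phase, 13.7 kcal/mol, is smaller than that of partner A, 18.3 kcal/mol. The 18.3 kcal/mol of electronic energy to distort partner A, the 13.7 kcal/mol of electronic energy to distort partner B and the electronic interaction energy of -16.0 kcal/mol between them add up to the barrier of 16.0 kcal/mol in electronic energy above the separated molecules at B3LYP-D3(BJ)/def2-SVP in the gas phase.

I also want the far end of the path. The step carries a reaction energy of -32.0 kcal/mol in electronic energy between the minima at the two ends of the path at ωB97M-V/def2-TZVP//B3LYP-D3(BJ)/def2-SVP in the gas phase.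

One number remains. The climb comes out as a barrier of 30.9 kcal/mol in electronic energy above the complex of the two partners at ωB97M-V/def2-TZVP//B3LYP-D3(BJ)/def2-SVP in the gas phase. The blind forecast of 27.0 kcal/mol for the barrier in electronic energy above the complex of the two partners at ωB97M-V/def2-TZVP//B3LYP-D3(BJ)/def2-SVP in the gas phase was 3.9 kcal/mol too low.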